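`[H]/N=[C:8]1\[O:9][CH2:6][CH2:4]1`

The ring of atoms in which the bonds change at the saddle point has four members, C8, O9, C6 and C4, and the reaction as drawn is `[H]/N=[C:8]1\[O:9][CH2:6][CH2:4]1>>[O:9]=[CH2:6].N=[C:8]=[CH2:4]`. Sorted by what happens to the bonds, this step stands with steps that start from one molecule, from two public data sets, recomputed at one level, in which likewise a carbon-carbon bond breaks, a carbon-oxygen bond breaks, a carbon-carbon single bond becomes a double bond and a carbon-oxygen single bond becomes a double bond. In the steps of one class the same bonds change and the same ones share an atom; the members have at most 9 non-hydrogen atoms. The starting molecule, `[H]/N=[C:8]1/[CH2:4][CH2:6][O:9]1`, is a four-membered ring of three carbons and one oxygen. O9 links C8 to C6, and C6 is bonded to C4, which is bonded back to C8. C6 and C4 are both methylene carbons, each with two hydrogens. O9 carries nothing beyond its two ring bonds. C8 has no hydrogen: outside the ring it has a double bond to a nitrogen, and that nitrogen carries one hydrogen. Two opposite ring bonds are lost: C4-C6 breaks and C8-O9 breaks. Of the other two ring bonds, C8-C4 rises to a double bond and C6-O9 rises to a double bond. The drawn ring is gone, and two molecules stand in its place. One is formaldehyde, `[CH2:6]=[O:9]`, with C6 now a carbonyl carbon. The other is ketenimine, `[CH2:4]=[C:8]=N`, in which C8 bears a double bond on each side, one to C4 and one to the nitrogen, and C4 is a methylene end. In this class one molecule passes through the saddle point; its barriers here are measured from the minimum at the reactant end of the path, at B3LYP-D3(BJ)/def2-SVP, on that level's own geometries and harmonic frequencies, the gas ideal at 1 atm, 298.15 K. From electronic to Gibbs free energy a barrier adds three changes: zero-point energy, thermal enthalpy, and entropy times minus the temperature. In free energy the barrier of this step reads 57.9 kcal/mol, in electronic energy 63.7 kcal/mol: they differ by the correction, -5.8 kcal/mol. -1.7 kcal/mol is the entropy term by itself: translation and nearly all rotation of the single molecule carry through to the saddle point unchanged. The class is counted over 90 steps: their median correction is -3.5 kcal/mol, and four in five of them fall between -4.6 kcal/mol and -2.7 kcal/mol; the step told here lies under that range. An estimate for a further step of the class: its electronic barrier with 3.5 kcal/mol taken off, give or take 1.1 kcal/mol; at least four counted steps in five bear that out. For this step the median correction gives 60.2 kcal/mol, the computed barrier 57.9 kcal/mol: a gap of 2.3 kcal/mol, outside the margin.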